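Let us look at which groups sit on the reacting atoms in the reaction on the board: `CC(C)(C)[CH:7]=[N+:2]=[N-:8].C/[CH:9]=[CH:6]\C=O>>CC(C)(C)[C@@H:7]1[N:2]=[N:8][C@@H:9](C)[C@H:6]1C=O`. On the left, C7 carries a tert-butyl group and one hydrogen, and N2 stands between C7 and the terminal nitrogen N8. In the partner, the double bond C6-C9 has an aldehyde group on C6 and a methyl group on C9. Now the right-hand side. C7 is joined to C6 and N8 is joined to C9, so a ring of five atoms closes, running through C7, N2, N8, C9 and C6. The tert-butyl group stays on C7, the aldehyde group stays on C6 and the methyl group stays on C9. Two bonds form, C7-C6 and N8-C9. C7-N2 drops to a single bond, and so does C6-C9.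

As drawn, from left to right, this step is a 1,3-dipolar cycloaddition of a diazo compound to an alkene.

At the saddle point the reacting atoms form a ring of five atoms, and the carbonyl group on C6 is s-trans, with its oxygen on the side of its bond to C6 away from the double bond C6-C9. That is the structure we want a height for. How high does it stand above the two separated molecules? What happens to that number when the same structures go to another level? And what does each level give for the reaction energy?

We have one set of structures here. The saddle point and the minima on both sides are optimised at B3LYP-D3(BJ)/def2-SVP in the gas phase, and every other level is a single point on those structures. Energies are given in electronic energy at B3LYP-D3(BJ)/def2-SVP in the gas phase and a barrier is counted from the separated molecules, unless something else is named.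

We begin where the structures were found. For this step the calculation has a barrier that comes to 6.8 kcal/mol in electronic energy above the separated molecules at B3LYP-D3(BJ)/def2-SVP in the gas phase. Beside that barrier we write a reaction energy of -33.0 kcal/mol in electronic energy between the separate, relaxed molecules of the two sides at B3LYP-D3(BJ)/def2-SVP in the gas phase.

Next on the board comes the same method name with another basis set, B3LYP-D3(BJ)/def2-TZVP. Here we write down a barrier that comes to 8.9 kcal/mol in electronic energy above the separated molecules at B3LYP-D3(BJ)/def2-TZVP//B3LYP-D3(BJ)/def2-SVP in the gas phase. The second entry in this row is a reaction energy of -29.2 kcal/mol in electronic energy between the separate, relaxed molecules of the two sides at B3LYP-D3(BJ)/def2-TZVP//B3LYP-D3(BJ)/def2-SVP in the gas phase. Set against the row above, going from B3LYP-D3(BJ)/def2-SVP to B3LYP-D3(BJ)/def2-TZVP//B3LYP-D3(BJ)/def2-SVP, in electronic energy in the gas phase, raises the barrier, counted from the separated molecules, by 2.1 kcal/mol.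

Now we start a new pair of rows, with one method name and two basis sets, taking M06-2X/6-31G(d) as the opening row. The calculation yields a barrier that comes to 7.4 kcal/mol in electronic energy above the separated molecules at M06-2X/6-31G(d)//B3LYP-D3(BJ)/def2-SVP in the gas phase. This row also carries a reaction energy of -43.0 kcal/mol in electronic energy between the separate, relaxed molecules of the two sides at M06-2X/6-31G(d)//B3LYP-D3(BJ)/def2-SVP in the gas phase. Against our starting row, going from B3LYP-D3(BJ)/def2-SVP to M06-2X/6-31G(d)//B3LYP-D3(BJ)/def2-SVP, in electronic energy in the gas phase, moves the barrier, counted from the separated molecules, by 0.6 kcal/mol: the two values count as about the same.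

The partner row is M06-2X/6-311+G(d,p). On the same structures we find a barrier that comes to 8.6 kcal/mol in electronic energy above the separated molecules at M06-2X/6-311+G(d,p)//B3LYP-D3(BJ)/def2-SVP in the gas phase. For the two sides of the step the row holds a reaction energy of -39.9 kcal/mol in electronic energy between the separate, relaxed molecules of the two sides at M06-2X/6-311+G(d,p)//B3LYP-D3(BJ)/def2-SVP in the gas phase. Once again we look back at the starting row: going from B3LYP-D3(BJ)/def2-SVP to M06-2X/6-311+G(d,p)//B3LYP-D3(BJ)/def2-SVP, in electronic energy in the gas phase, raises the barrier, counted from the separated molecules, by 1.8 kcal/mol.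

One name remains on the board, ωB97X-D/6-311+G(d,p). The single point there comes out as a barrier that comes to 9.5 kcal/mol in electronic energy above the separated molecules at ωB97X-D/6-311+G(d,p)//B3LYP-D3(BJ)/def2-SVP in the gas phase. The closing reaction entry is a reaction energy of -40.5 kcal/mol in electronic energy between the separate, relaxed molecules of the two sides at ωB97X-D/6-311+G(d,p)//B3LYP-D3(BJ)/def2-SVP in the gas phase. And for this last row, going from B3LYP-D3(BJ)/def2-SVP to ωB97X-D/6-311+G(d,p)//B3LYP-D3(BJ)/def2-SVP, in electronic energy in the gas phase, raises the barrier, counted from the separated molecules, by 2.7 kcal/mol.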